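`COC(=O)[C:7]#[N+:8][N-:1]C.[CH2:6]=[O:4]`

C7-O4 and N1-C6 are the two bonds to be made in `COC(=O)[C:7]#[N+:8][N-:1]C.[CH2:6]=[O:4]>>COC(=O)[C:7]1=[N:8][N:1](C)[CH2:6][O:4]1`. The step drawn here, read from left to right, is a 1,3-dipolar cycloaddition of a nitrile imine to a carbonyl group. No bond is drawn as breaking outright. In `C[N-:1][N+:8]#[C:7]C(=O)OC` the chain runs from the ester carbonyl carbon to C7, on to N8 and then to N1, and C7-N8 is drawn as a triple bond. N8 bears the formal plus charge and N1 the formal minus charge. N1 also carries a methyl group, and C7 carries the methyl ester group as its one substituent. The partner `[CH2:6]=[O:4]` is formaldehyde: C6 has two hydrogens, and O4-C6 is drawn as a double bond. O4 attaches to C7, and C6 attaches to N1. C7-N8 drops to a double bond, and O4-C6 drops to a single bond. The product `COC(=O)[C:7]1=[N:8][N:1](C)[CH2:6][O:4]1` carries no formal charges. It is a five-membered ring of C7, N8, N1, C6 and O4, with C6 as a methylene between N1 and O4. The level is B3LYP-D3(BJ)/def2-SVP throughout, and the kind of energy is electronic; no structure was relaxed in a solvent model: each such model acts on the gas-phase geometries as they are; barriers are heights above the separated molecules. This step's barrier is 2.1 kcal/mol in the gas phase and 2.9 kcal/mol in a conductor-like polarizable continuum model of toluene; the shift with the change of medium is +0.8 kcal/mol. Among the steps counted for the class, 54 in all, this change of medium moves the barrier by +1.6 kcal/mol in the median; +1.0 kcal/mol to +2.1 kcal/mol covers eight of ten steps; this step is one of the counted; it lies below that span. With a further step of the class in view, to get the barrier in the conductor-like model of toluene, add 1.6 kcal/mol to the one in the gas phase; the margin that goes with the estimate is 0.6 kcal/mol, the span's greatest distance from the median; the margin takes up the spread of the shift: how near a continuum model comes to a real solvent is another matter. With this step's own numbers the rule reads 2.1 kcal/mol plus 1.6 kcal/mol, or 3.7 kcal/mol, beside 2.9 kcal/mol computed in the conductor-like model of toluene; the gap, 0.8 kcal/mol, lies outside the margin; with nothing added the gap would be the same, 0.8 kcal/mol.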